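The bonds to be made and broken in `CC/[C:2](C)=[S+:8]/[O-:6].CC(=O)[C:9]#[CH:5]>>CC[C@@:2]1(C)[S:8][O:6][C:9](C(C)=O)=[CH:5]1` are these: C2-C5 forms, O6-C9 forms, C2-S8 drops to a single bond and C5-C9 drops to a double bond. As drawn, from left to right, this step is a 1,3-dipolar cycloaddition of a sulfine (a thiocarbonyl oxide) to an alkyne.

Start with the left-hand molecule, `CC/[C:2](C)=[S+:8]/[O-:6]`. C2 is a carbon with two alkyl groups on it, an ethyl and a methyl, and it has a double bond to S8. S8 carries O6 on its other side, and the drawing puts a formal plus charge on S8 and a formal minus charge on O6. The chain C2, S8, O6 is the part of this molecule that reacts, with the ethyl and methyl groups standing at its carbon end.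

The partner, `CC(=O)[C:9]#[CH:5]`, is a small terminal alkyne. Its triple bond runs between C5 and C9. C5 is the open end and carries one hydrogen. C9 carries an acetyl group, a ketone carbonyl with a methyl on it, and that group stands on C9 unchanged on both sides of the arrow.

The two ends of the chain meet the two ends of the triple bond: the carbon end C2 pairs with the hydrogen-bearing C5, and the oxygen end O6 pairs with the acetyl-bearing C9.

What is new in the product, `CC[C@@:2]1(C)[S:8][O:6][C:9](C(C)=O)=[CH:5]1`, is a five-membered ring of C2, S8, O6, C9 and C5, with a carbon-carbon double bond inside it. The formal charges are gone, and C2, now bonded to ethyl, methyl, S8 and C5, is drawn as a stereocentre.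

On geometries from B3LYP-D3(BJ)/def2-SVP throughout: electronic energies in the gas phase, with barriers from the separated molecules. From B3LYP-D3(BJ)/def2-SVP to B3LYP-D3(BJ)/def2-TZVP this step's barrier goes from 9.1 kcal/mol to 17.1 kcal/mol: by +8.0 kcal/mol. Over 511 steps of the class, computed alike, that change has a median of +8.2 kcal/mol; its middle eight tenths run from +6.9 kcal/mol to +9.8 kcal/mol: this step lies inside that span. In eight of ten or more of these steps the class's median, added to the barrier at B3LYP-D3(BJ)/def2-SVP, gave the barrier at B3LYP-D3(BJ)/def2-TZVP to within 1.6 kcal/mol: on a next step of the class computed alike allow for that much. For this step the sum is 17.3 kcal/mol and the barrier at B3LYP-D3(BJ)/def2-TZVP 17.1 kcal/mol: 0.2 kcal/mol apart, within the allowance.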